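In `CS[C:1](=[S:3])[O:4][CH2:9][CH2:6]c1cccc(F)c1>>CS[C:1]([SH:3])=[O:4].Fc1cccc([CH:6]=[CH2:9])c1`, one bond has to be made, H6-S3, and two have to be broken, H6-C6 and C9-O4. The step drawn here, read from left to right, is a Chugaev elimination. The reactant `CS[C:1](=[S:3])[O:4][CH2:9][CH2:6]c1cccc(F)c1` is a xanthate ester. Its central carbon C1 carries a methylsulfanyl group, a double bond to the sulfur S3 and a single bond to the oxygen O4. O4 is bonded to the methylene carbon C9, and C9 is bonded to C6, another methylene carbon. C6 carries H6, one other hydrogen and a benzene ring, and that ring has a fluorine meta to C6. The hydrogen H6 passes from C6 to S3, two atoms that have no bond between them in the reactant, where C1, O4 and C9 link them. At the saddle point the reacting atoms H6, S3, C1, O4, C9 and C6 form a ring of six atoms. The methyl group, its sulfur and the fluorinated ring hold no bond that changes. C9-O4 is the one link between the two halves of the reactant, so its loss gives two molecules. In `CS[C:1](=[O:4])[SH:3]`, O4-C1 rises to a double bond, C1-S3 drops to a single bond, and S3 now bears the former H6 beside C1. In `[CH2:9]=[CH:6]c1cccc(F)c1`, C6-C9 rises to a double bond; C6 now bears the fluorinated ring and one hydrogen, and C9 is a terminal methylene carbon. On geometries from B3LYP-D3(BJ)/def2-SVP throughout: electronic energies in the gas phase, with barriers from the reactant at its lowest located minimum. This step's barrier reads 38.5 kcal/mol at B3LYP-D3(BJ)/def2-SVP and 36.9 kcal/mol at B3LYP-D3(BJ)/def2-TZVP, a move by -1.6 kcal/mol. Its class, 105 steps computed alike, has a median of -1.6 kcal/mol for that change, with eight of ten from -2.3 kcal/mol to -1.0 kcal/mol: this step lies inside that span. The barrier at B3LYP-D3(BJ)/def2-SVP with the class's median added came within 0.7 kcal/mol of the barrier at B3LYP-D3(BJ)/def2-TZVP in eight of ten or more of these steps: allow for as much on a next step of the class. On this step itself 38.5 kcal/mol with the median added gives 36.9 kcal/mol, 0.0 kcal/mol from the 36.9 kcal/mol at B3LYP-D3(BJ)/def2-TZVP: within that allowance; without the median added the miss is 1.6 kcal/mol; this step is itself among the 105 steps counted.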